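`C[N+:3](=[CH2:1])[CH2-:7].C[C:9]#[C:8]C(F)F`

What stays the same comes first. Both reactions use one three-atom partner, `C[N+:3](=[CH2:1])[CH2-:7]`, with N3 between C1 and C7. Both use a triple bond C9-C8 with a methyl group on C9. I write the difluoromethyl reaction out: `C[N+:3](=[CH2:1])[CH2-:7].C[C:9]#[C:8]C(F)F>>C[N:3]1[CH2:1][C:9](C)=[C:8](C(F)F)[CH2:7]1`. I read it atom by atom. C1 bonds to C9. C7 bonds to C8. Two bonds form, and a ring of five atoms closes with N3 inside it. C1-N3 drops to a single bond. The triple bond C9-C8 ends up double in the drawn product. All of that is common to both reactions.

Now the change. Only the group on C8 differs. One partner is `C[C:9]#[C:8]C(F)F`, with the difluoromethyl group. The other is `C[C:9]#[C:8]c1ccoc1`, with the 3-furyl group. C8 gains a bond in this step. The group sits directly on a reacting atom, and C9 is the neighbour of that atom.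

I have three questions. What does this swap do to the barrier? What happens at C7-C8, the new bond on the carbon that bears the group? What happens at C1-C9, the new bond on its neighbour? I take them in that sequence.

I fix the footing for energies: unless something else is named, barriers are counted from the complex of the two partners and given in electronic energy, in the gas phase, at ωB97M-V/def2-TZVP//B3LYP-D3(BJ)/def2-SVP. Across the pair, from the 3-furyl member to the difluoromethyl member the barrier in electronic energy above the complex of the two partners at ωB97M-V/def2-TZVP//B3LYP-D3(BJ)/def2-SVP in the gas phase goes down by 3.6 kcal/mol, from 6.7 kcal/mol to 3.1 kcal/mol. I write that down and move to the transition states.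

For the progress of bonds I use one convention: the bond orders are of Wiberg's kind, in the IAO basis, at B3LYP-D3(BJ)/def2-SVP. The group stands on C8. I begin with C7-C8. The two members are about the same in the C7-C8 distance and the mean share of their change in bond order that the two forming bonds have made, all at the transition state. I take that as the finding and move on.

Next is C1-C9, on the neighbour of C8. C1-C9 at the transition state of the difluoromethyl member, 2.55 Å, is longer than that bond at the transition state of the 3-furyl member, 2.45 Å. Now each member on its own. In the 3-furyl member, C7-C8 at the transition state of the 3-furyl member, 2.58 Å, is longer than C1-C9, 2.45 Å. How do its two bonds stand in progress? C1-C9 and C7-C8 are about equally far along at the transition state of the 3-furyl member. The difluoromethyl member is next: C1-C9 at the transition state of the difluoromethyl member, 2.55 Å, and C7-C8, 2.56 Å, are about the same. And its two bonds in progress? C1-C9 and C7-C8 are about equally far along at the transition state of the difluoromethyl member.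

How evenly do the two bonds change? The synchronicity at the transition state of the 3-furyl member, 0.89, is smaller than that at the transition state of the difluoromethyl member, 0.96. Where on the path do the two saddle points sit? The transition state is early in both members. Where does each step end? The reaction energy in electronic energy between the minima at the two ends of the path at ωB97M-V/def2-TZVP//B3LYP-D3(BJ)/def2-SVP in the gas phase for the difluoromethyl member, -83.2 kcal/mol, is lower than that for the 3-furyl member, -81.0 kcal/mol.

One more look at the barriers. The 3-furyl member has a 5.8 kcal/mol barrier in electronic energy above the complex of the two partners at B3LYP-D3(BJ)/def2-SVP in the gas phase for the 3-furyl member. The difluoromethyl member has a 2.6 kcal/mol barrier in electronic energy above the complex of the two partners at B3LYP-D3(BJ)/def2-SVP in the gas phase for the difluoromethyl member.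

Does the C1-C9 distance at the transition state go along with the barrier here?

In this pair the lower barrier in electronic energy above the complex of the two partners at ωB97M-V/def2-TZVP//B3LYP-D3(BJ)/def2-SVP in the gas phase goes with the longer C1-C9 distance at the transition state.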